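Read the drawing before believing anything about it: `C[C:1](=O)[O:5]/[C:8](C)=[CH:6]\[C:2](c1cc(F)cc(F)c1)=[O:4]>>C[C:1](=O)[O:4]/[C:2](c1cc(F)cc(F)c1)=[CH:6]\[C:8](C)=[O:5]`. On the left, O5 carries the acetyl group, whose carbonyl carbon is C1. O5 sits on C8, which also bears a methyl group, and C8 is double-bonded to C6. C6 carries one hydrogen and is joined to C2, which bears the phenyl ring with its two fluorines and the carbonyl oxygen O4. On the right, the acetyl group sits on O4 and C8 is the carbonyl carbon of a methyl ketone. As drawn, from left to right, this step is a 1,5-shift of an acyl group between the two oxygens of an enol ester of a 1,3-dicarbonyl compound.

What must change, going by the drawing alone? O4-C1 forms and O5-C1 breaks. C2-C6 rises to a double bond, and so does C8-O5. O4-C2 drops to a single bond, and C6-C8 does the same.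

The forecaster reasoned that O4-C1 would run ahead of O5-C1, since the incoming oxygen should add to the ester carbonyl before the departing oxygen lets go. The forecaster reasoned that a tetrahedral species at C1 would be too unstable to sit in a well, so the path should run in one stage. The forecaster judged that the two sides would be close in stability, so the transition state should sit near the middle of the path. The forecaster reasoned that a neutral oxygen attacking an ester carbonyl would cost energy, and it guessed the barrier from that.

None of this counts until it is tested, and the terms of the test come with it: energies are given in electronic energy at B3LYP-D3(BJ)/def2-SVP in the gas phase, unless something else is named, and a barrier is counted from the minimum at the reactant end of the path. The bond orders are of Wiberg's kind, in the IAO basis.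

How far is O4 from C1 near the start, and how firmly is O5 still attached to it? 2% into the stretch of the path in which the bonds change, the electronic energy at B3LYP-D3(BJ)/def2-SVP in the gas phase stands at 2.5 kcal/mol above the minimum at the reactant end of the path; O4-C1 is 2.34 Å long (bond order 0.06), O5-C1 is 1.42 Å long (0.90).

Where, then, is the transition state? The transition state lies at 53% of the stretch of the path in which the bonds change. What do O4-C1 and O5-C1 look like at that spot? 53% into the stretch of the path in which the bonds change, the electronic energy at B3LYP-D3(BJ)/def2-SVP in the gas phase stands at 12.2 kcal/mol above the minimum at the reactant end of the path; O4-C1 is 1.75 Å long (bond order 0.47), O5-C1 is 1.75 Å long (0.46). On its position, the blind forecast that the transition state would be central holds: judged by how far the bond changes have come, the transition state is central.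

How high is that saddle point? The calculation gives a 12.2 kcal/mol barrier in electronic energy above the minimum at the reactant end of the path at B3LYP-D3(BJ)/def2-SVP in the gas phase. Beside it stands a 13.9 kcal/mol barrier in electronic energy above the minimum at the reactant end of the path at ωB97M-V/def2-TZVP//B3LYP-D3(BJ)/def2-SVP in the gas phase. The blind forecast of 27.0 kcal/mol for the barrier in electronic energy above the minimum at the reactant end of the path at B3LYP-D3(BJ)/def2-SVP in the gas phase came out 14.8 kcal/mol too high.

Does O4-C1 really move in advance of O5-C1? O5-C1 reaches half of its change at 51% of the stretch of the path in which the bonds change, and O4-C1 reaches half of its change at 54% of that stretch. The blind forecast that O4-C1 would change before O5-C1 along the path does not hold: along the path O5-C1 and O4-C1 change together. For the overall shape of the path, the forecast that the path would run in one stage holds: along the path the bonds change in one stage.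

How far has C1 gone from O5 near the close of the stretch, and how firmly does O4 hold it? 99% into the stretch of the path in which the bonds change, the electronic energy at B3LYP-D3(BJ)/def2-SVP in the gas phase stands at 2.7 kcal/mol above the minimum at the reactant end of the path; O4-C1 is 1.42 Å long (bond order 0.89), O5-C1 is 2.38 Å long (0.06). At 99% of that stretch the path is not yet at its end: the energy there lies 2.3 kcal/mol above the minimum at the product end of the path. Next comes a reaction energy of 0.4 kcal/mol in electronic energy between the minima at the two ends of the path at B3LYP-D3(BJ)/def2-SVP in the gas phase.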